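Let us start with what is on the board: `CC(=O)OCc1cccc[n:3]1.C[C:6](=[O:5])[O:4][OH:2]>>CC(=O)OCc1cccc[n+:3]1[O-:2].C[C:6]([OH:5])=[O:4]`. N3 is the nitrogen of a six-membered ring, and the ring carbon next to it carries a methylene group that holds the ester group. On the other molecule, O2 carries H2 and is bonded to O4, and O4 is bonded to C6, which also bears the doubly bonded O5. Reading across the arrow, N3-O2 forms and H2-O5 forms, while O2-H2 breaks and O2-O4 breaks. O4-C6 rises to a double bond, and C6-O5 drops to a single bond.

The step drawn here, read from left to right, is an oxidation of a pyridine at nitrogen to its N-oxide by a peracid.

Now we ask: how high is the barrier of this one saddle point? Which kind of energy do we quote, and from which zero do we count it?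

For the board, we agree on this: unless the sentence names something else, read every energy as electronic energy at ωB97M-V/def2-TZVP on geometries from B3LYP-D3(BJ)/def2-SVP in the gas phase and every barrier as measured from the separated molecules. The calculation gives a barrier of 19.5 kcal/mol above the separated molecules, in electronic energy at ωB97M-V/def2-TZVP//B3LYP-D3(BJ)/def2-SVP in the gas phase.

We now walk along the kinds of energy, one at a time. Beside it we write a barrier of 19.5 kcal/mol above the separated molecules, in electronic energy with zero-point energy at ωB97M-V/def2-TZVP//B3LYP-D3(BJ)/def2-SVP in the gas phase. The next entry on the board is a barrier of 19.3 kcal/mol above the separated molecules, in enthalpy at ωB97M-V/def2-TZVP//B3LYP-D3(BJ)/def2-SVP in the gas phase. Then comes a barrier of 32.6 kcal/mol above the separated molecules, in free energy (harmonic, 1 atm) at ωB97M-V/def2-TZVP//B3LYP-D3(BJ)/def2-SVP in the gas phase. Our next entry is a barrier of 33.1 kcal/mol above the separated molecules, in free energy (low modes after Grimme, 1 atm) at ωB97M-V/def2-TZVP//B3LYP-D3(BJ)/def2-SVP in the gas phase.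

The standard state of a free energy for dissolved species is the reference concentration, chosen by convention, at which every species is counted. With that change of reference we write a barrier of 30.7 kcal/mol above the separated molecules, in free energy (harmonic, 1 M) at ωB97M-V/def2-TZVP//B3LYP-D3(BJ)/def2-SVP in the gas phase. The final entry in this column is a barrier of 31.2 kcal/mol above the separated molecules, in free energy (low modes after Grimme, 1 M) at ωB97M-V/def2-TZVP//B3LYP-D3(BJ)/def2-SVP in the gas phase.

From where do we count? Every entry so far starts from the separated molecules. The two molecules also form a complex, a minimum at the reactant end of the path, and this second starting point gives a barrier of 29.1 kcal/mol above the complex of the two partners, in electronic energy at ωB97M-V/def2-TZVP//B3LYP-D3(BJ)/def2-SVP in the gas phase. In the last kind of energy on our board, the same starting point gives a barrier of 28.3 kcal/mol above the complex of the two partners, in free energy (low modes after Grimme, 1 M) at ωB97M-V/def2-TZVP//B3LYP-D3(BJ)/def2-SVP in the gas phase.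

How far apart do the two zeros lie? Counted from the complex of the two partners the barrier in electronic energy at B3LYP-D3(BJ)/def2-SVP in the gas phase is 15.1 kcal/mol higher than counted from the separated molecules. One caution: in a basis of this size each partner borrows the other's basis functions once the two are close, which lowers the complex and the transition state by a few kcal/mol against the separated molecules (basis-set superposition).

Where does the step lead? The path ends with a -25.2 kcal/mol reaction energy between the minima at the two ends of the path, in electronic energy at ωB97M-V/def2-TZVP//B3LYP-D3(BJ)/def2-SVP in the gas phase. The other entry is a -28.1 kcal/mol reaction energy between the minima at the two ends of the path, in electronic energy at B3LYP-D3(BJ)/def2-SVP in the gas phase.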